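`C=C[C:6](C(=O)OC)=[N+:9]=[N-:5].CO[C:7]#[C:2]C`

Five atoms, one ring: C6, N9, N5, C7 and C2. That ring is where the bonds change. I write the step down as drawn: `C=C[C:6](C(=O)OC)=[N+:9]=[N-:5].CO[C:7]#[C:2]C>>C=C[C@@:6]1(C(=O)OC)[N:9]=[N:5][C:7](OC)=[C:2]1C`. The step drawn here, read from left to right, is a 1,3-dipolar cycloaddition of a diazo compound to an alkyne.

I read the structures. C6 carries a vinyl group and the ester group, and N9 and N5 continue from it as the diazo chain. On the other partner, C7 bears the methoxy group and C2 the methyl group. Two bonds must form: C6-C2 and N5-C7. C6-N9 drops to a single bond. C2-C7 is drawn triple on the left and double on the right. In the product the five atoms close into one ring, with N9 and N5 joined by a double bond.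

Now my questions. How high is the climb to the saddle point? What becomes of that number when I change the kind of energy? What becomes of it when I change the level?

I fix my convention now: what follows is electronic energy at ωB97M-V/def2-TZVP on geometries from B3LYP-D3(BJ)/def2-SVP in the gas phase, with each barrier counted from the separated molecules, wherever nothing else is named. The calculation places the saddle point at a 22.4 kcal/mol barrier above the separated molecules, in electronic energy at ωB97M-V/def2-TZVP//B3LYP-D3(BJ)/def2-SVP in the gas phase.

I take the kinds of energy one by one. Zero-point energy comes in here. That gives a 23.3 kcal/mol barrier above the separated molecules, in electronic energy with zero-point energy at ωB97M-V/def2-TZVP//B3LYP-D3(BJ)/def2-SVP in the gas phase. Enthalpy is next, and I write down a 22.7 kcal/mol barrier above the separated molecules, in enthalpy at ωB97M-V/def2-TZVP//B3LYP-D3(BJ)/def2-SVP in the gas phase.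

The free energy of activation is the difference in Gibbs free energy between the transition state and the reactants, at a stated temperature and standard state. For this step I get a 36.8 kcal/mol barrier above the separated molecules, in free energy (harmonic, 1 atm) at ωB97M-V/def2-TZVP//B3LYP-D3(BJ)/def2-SVP in the gas phase. I note the shift as well: the barrier, counted from the separated molecules, rises by 14.4 kcal/mol when free energy (harmonic, 1 atm) takes the place of electronic energy at B3LYP-D3(BJ)/def2-SVP in the gas phase.

The low modes are my next stop. Their treatment gives a 37.2 kcal/mol barrier above the separated molecules, in free energy (low modes after Grimme, 1 atm) at ωB97M-V/def2-TZVP//B3LYP-D3(BJ)/def2-SVP in the gas phase.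

I change the standard state. The harmonic route now gives a 34.9 kcal/mol barrier above the separated molecules, in free energy (harmonic, 1 M) at ωB97M-V/def2-TZVP//B3LYP-D3(BJ)/def2-SVP in the gas phase. The low-mode route gives a 35.3 kcal/mol barrier above the separated molecules, in free energy (low modes after Grimme, 1 M) at ωB97M-V/def2-TZVP//B3LYP-D3(BJ)/def2-SVP in the gas phase.

Now I keep the geometries and change the level. Level after level on the same structures (the saddle point and the minima on both sides, from B3LYP-D3(BJ)/def2-SVP), the barrier in electronic energy above the separated molecules in the gas phase reads 17.1 kcal/mol at B3LYP-D3(BJ)/def2-SVP, 24.8 kcal/mol at B3LYP/6-31G(d), 20.7 kcal/mol at B3LYP-D3(BJ)/def2-TZVP, 20.3 kcal/mol at PBE0-D3(BJ)/def2-TZVP and 22.4 kcal/mol at ωB97M-V/def2-TZVP.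

I measure each against the geometry's own level. Going from B3LYP-D3(BJ)/def2-SVP to B3LYP/6-31G(d)//B3LYP-D3(BJ)/def2-SVP, in electronic energy in the gas phase, raises the barrier, counted from the separated molecules, by 7.7 kcal/mol. On to the next one: going from B3LYP-D3(BJ)/def2-SVP to B3LYP-D3(BJ)/def2-TZVP//B3LYP-D3(BJ)/def2-SVP, in electronic energy in the gas phase, raises the barrier, counted from the separated molecules, by 3.6 kcal/mol. I close this list with the last one: going from B3LYP-D3(BJ)/def2-SVP to PBE0-D3(BJ)/def2-TZVP//B3LYP-D3(BJ)/def2-SVP, in electronic energy in the gas phase, raises the barrier, counted from the separated molecules, by 3.2 kcal/mol.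

Where does the step lead? It leads to the ring `C=C[C@@]1(C(=O)OC)N=NC(OC)=C1C`. This step carries a -40.4 kcal/mol reaction energy between the minima at the two ends of the path, in electronic energy at B3LYP-D3(BJ)/def2-SVP in the gas phase. It also carries a -47.1 kcal/mol reaction energy between the minima at the two ends of the path, in electronic energy at ωB97M-V/def2-TZVP//B3LYP-D3(BJ)/def2-SVP in the gas phase.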